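What barrier and what reaction energy does the step `COC(OC)/[C:5](=[CH:8]/[CH:2]=[N:3]/C)[CH3:6]>>COC(OC)[C:5](/[CH:8]=[CH:2]\[NH:3]C)=[CH2:6]` have at each level of theory, and how far do the numbers differ from one level to the next?

One bond has to be made and one broken: H6-N3 forms and H6-C6 breaks. H6 starts on C6, the methyl carbon attached to C5, and ends on N3, at the other end of the chain C6, C5, C8, C2, N3. That chain has five atoms, and its drawn double bonds change places as the hydrogen travels along it. C2-N3 drops to a single bond and C5-C8 drops to a single bond, while C8-C2 rises to a double bond and C6-C5 rises to a double bond. The methyl group on N3 and the dimethoxymethyl group on C5 are drawn alike on both sides. The step drawn here, read from left to right, is a [1,5] sigmatropic shift of hydrogen from a methyl group, cis to the imine carbon and facing the lone pair of nitrogen, to the nitrogen of a 1-azadiene, giving a dienamine.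

The saddle point of this step and the minima on both sides were optimised at B3LYP-D3(BJ)/def2-SVP in the gas phase. The two other levels, B3LYP/def2-SVP and B3LYP-D3(BJ)/def2-TZVP, are single points on those geometries. Three questions stand open. How high does the saddle point stand above the reactant? How much energy separates the reactant and the product? And how far does each number differ when the level changes?

Unless the sentence names something else, read every energy as electronic energy at B3LYP-D3(BJ)/def2-SVP in the gas phase and every barrier as measured from the reactant at its lowest located minimum. Starting from the level of the optimisation, the calculation finds a barrier of 26.4 kcal/mol above the reactant at its lowest located minimum, in electronic energy at B3LYP-D3(BJ)/def2-SVP in the gas phase. Across the whole step comes a reaction energy of 1.0 kcal/mol between the reactant and the product, each at its lowest located minimum, in electronic energy at B3LYP-D3(BJ)/def2-SVP in the gas phase.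

Next in line is B3LYP/def2-SVP, which keeps the basis set of the optimisation. What do its single points give? For the saddle point they yield a barrier of 27.8 kcal/mol above the reactant at its lowest located minimum, in electronic energy at B3LYP/def2-SVP//B3LYP-D3(BJ)/def2-SVP in the gas phase. Across the whole step they yield a reaction energy of 3.0 kcal/mol between the reactant and the product, each at its lowest located minimum, in electronic energy at B3LYP/def2-SVP//B3LYP-D3(BJ)/def2-SVP in the gas phase. In electronic energy in the gas phase, the change from B3LYP-D3(BJ)/def2-SVP to B3LYP/def2-SVP//B3LYP-D3(BJ)/def2-SVP raises the barrier, counted from the reactant at its lowest located minimum, by 1.4 kcal/mol.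

The remaining level, B3LYP-D3(BJ)/def2-TZVP, keeps the functional of the optimisation and changes the basis set. What do these single points give? For the saddle point the computed value is a barrier of 29.5 kcal/mol above the reactant at its lowest located minimum, in electronic energy at B3LYP-D3(BJ)/def2-TZVP//B3LYP-D3(BJ)/def2-SVP in the gas phase. Across the whole step stands a reaction energy of 3.2 kcal/mol between the reactant and the product, each at its lowest located minimum, in electronic energy at B3LYP-D3(BJ)/def2-TZVP//B3LYP-D3(BJ)/def2-SVP in the gas phase. In electronic energy in the gas phase, the change from B3LYP-D3(BJ)/def2-SVP to B3LYP-D3(BJ)/def2-TZVP//B3LYP-D3(BJ)/def2-SVP raises the barrier, counted from the reactant at its lowest located minimum, by 3.1 kcal/mol.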